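What does this step change in the ketone on its left side, bond by bond?

Read the drawing and start with the groups at the reacting atoms: `C[C@H:9]1[CH:2]=[C:7](C2CCC2)[CH2:5][C:1]1=[O:6]>>C/[CH:9]=[CH:2]\[C:7](C1CCC1)=[CH2:5].[C-:1]#[O+:6]`. The step drawn here, read from left to right, is a cheletropic loss of carbon monoxide from a cyclic ketone to a diene.

The ketone, `C[C@H:9]1[CH:2]=[C:7](C2CCC2)[CH2:5][C:1]1=[O:6]`, is a five-membered ring of C1, C9, C2, C7 and C5. C1 is the carbonyl carbon, with O6 on it. Its two ring neighbours are C9, which carries a methyl group and one hydrogen, and C5, a methylene carbon. Next to C9 stands C2, with one hydrogen, and C2 is double-bonded to C7. C7 carries the cyclobutyl group and links to C5. On the right side stand two molecules. One is the open-chain diene `C/[CH:9]=[CH:2]\[C:7](C1CCC1)=[CH2:5]`. The other is carbon monoxide, `[C-:1]#[O+:6]`, made of C1 and O6 alone, drawn with a negative formal charge on C1 and a positive one on O6. Gone on the product side are C9-C1 and C5-C1, the two bonds that held C1 in the ring. No new pair of atoms is bonded. C9-C2 rises to a double bond, drawn cis, with the methyl group and C7 on the same side of it. C7-C5 rises to a double bond, with C5 as a methylene end. C2-C7 drops to a single bond. C1-O6 rises to a triple bond.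

All energies are electronic energies in the gas phase; reaction energies are differences between the separate, relaxed molecules of the two sides; the geometries come from B3LYP-D3(BJ)/def2-SVP and stay the same at both levels. From M06-2X/def2-TZVP to ωB97M-V/def2-TZVP this step's reaction energy goes from 25.7 kcal/mol to 27.1 kcal/mol: the reaction energy shifts by +1.4 kcal/mol. Over 454 counted steps of this class, the same change of level shifts the reaction energy by +1.8 kcal/mol in the median, by +1.0 kcal/mol to +2.6 kcal/mol in eight of ten; among those counted, this step lies inside that span. For a further step of this class, the class's rule gives its reaction energy at ωB97M-V/def2-TZVP as the one at M06-2X/def2-TZVP plus 1.8 kcal/mol; the margin is 0.8 kcal/mol, that span's farthest reach from its median; such a margin covers the move from one level to the other and says nothing of the error left at the second. This step by the rule: 25.7 kcal/mol plus 1.8 kcal/mol comes to 27.5 kcal/mol; the value computed at ωB97M-V/def2-TZVP is 27.1 kcal/mol, 0.4 kcal/mol away, inside the margin.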